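`COc1ccc[c:9]([CH-:7][O:2][CH2:3][CH:5]=[CH2:4])c1`

C7 is the carbon to watch: it carries the formal negative charge, one hydrogen, the ether oxygen O2 and the aryl ring through C9. That ring has a methoxy group meta to C9. Beyond O2 sits the allyl group: C3 is the methylene bound to O2, C5 is the middle carbon and C4 is the terminal alkene carbon. The step as drawn: `COc1ccc[c:9]([CH-:7][O:2][CH2:3][CH:5]=[CH2:4])c1>>COc1ccc[c:9]([C@@H:7]([CH2:4][CH:5]=[CH2:3])[O-:2])c1`. The step drawn here, read from left to right, is a [2,3]-Wittig rearrangement.

Reading the two sides against each other, C4-C7 forms and C3-O2 breaks. C4-C5 drops to a single bond, and C5-C3 rises to a double bond. The negative charge is drawn on C7 in the reactant and on O2 in the product.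

The forecaster reasoned that the carbanion already stood next to the allyl group, so reaching C4 should be geometrically easy. It expected bond making and bond breaking to be well synchronized, with charge flowing smoothly toward oxygen. It expected a cost as well: the delocalization of the charge into the ring should be partly sacrificed as C7 pyramidalizes. The forecaster judged that the meta position of the methoxy group would keep this penalty in check.

For the overall energy, the forecaster reasoned that the bond exchange itself would be roughly energy neutral. It expected the gain to come from the charge moving from carbon to oxygen, and loss of benzylic delocalization should trim that gain. The product should lie well below the reactant.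

How high is the climb, then? Unless something else is named, barriers are counted from the reactant at its lowest located minimum and given in electronic energy, in the gas phase, at ωB97M-V/def2-TZVP//B3LYP-D3(BJ)/def2-SVP. The calculation gives an 11.4 kcal/mol barrier in electronic energy above the reactant at its lowest located minimum at ωB97M-V/def2-TZVP//B3LYP-D3(BJ)/def2-SVP in the gas phase. The blind forecast of 12.0 kcal/mol for the barrier in electronic energy above the reactant at its lowest located minimum at ωB97M-V/def2-TZVP//B3LYP-D3(BJ)/def2-SVP in the gas phase turned out 0.6 kcal/mol too high, which counts as a hit.

The path also has a starting point of its own, and the count from there comes to an 8.5 kcal/mol barrier in electronic energy above the minimum at the reactant end of the path at ωB97M-V/def2-TZVP//B3LYP-D3(BJ)/def2-SVP in the gas phase.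

Now the level of theory. Level after level on the same structures (the saddle point and the minima on both sides, from B3LYP-D3(BJ)/def2-SVP), the barrier in electronic energy above the reactant at its lowest located minimum in the gas phase reads 5.5 kcal/mol at B3LYP-D3(BJ)/def2-SVP, 6.2 kcal/mol at B3LYP/6-31G(d), 6.8 kcal/mol at PBE0-D3(BJ)/def2-TZVP, 10.4 kcal/mol at ωB97X-D/def2-TZVP and 11.4 kcal/mol at ωB97M-V/def2-TZVP. Each of these can be set against the level of the geometries. From B3LYP-D3(BJ)/def2-SVP to B3LYP/6-31G(d)//B3LYP-D3(BJ)/def2-SVP the barrier, counted from the reactant at its lowest located minimum, moves by 0.7 kcal/mol: the two values count as about the same; both barriers are in electronic energy in the gas phase. Then, from B3LYP-D3(BJ)/def2-SVP to PBE0-D3(BJ)/def2-TZVP//B3LYP-D3(BJ)/def2-SVP the barrier, counted from the reactant at its lowest located minimum, rises by 1.3 kcal/mol; both barriers are in electronic energy in the gas phase. Going on, from B3LYP-D3(BJ)/def2-SVP to ωB97X-D/def2-TZVP//B3LYP-D3(BJ)/def2-SVP the barrier, counted from the reactant at its lowest located minimum, rises by 4.9 kcal/mol; both barriers are in electronic energy in the gas phase.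

That leaves where the step leads, to the charge on O2. The step has a reaction energy of -23.8 kcal/mol in electronic energy between the reactant and the product, each at its lowest located minimum at ωB97M-V/def2-TZVP//B3LYP-D3(BJ)/def2-SVP in the gas phase. The path has a reaction energy of -26.6 kcal/mol in electronic energy between the minima at the two ends of the path at ωB97M-V/def2-TZVP//B3LYP-D3(BJ)/def2-SVP in the gas phase. The same path also shows a reaction energy of -22.4 kcal/mol in electronic energy between the minima at the two ends of the path at B3LYP-D3(BJ)/def2-SVP in the gas phase. The blind forecast of -35.0 kcal/mol for the reaction energy in electronic energy between the reactant and the product, each at its lowest located minimum at ωB97M-V/def2-TZVP//B3LYP-D3(BJ)/def2-SVP in the gas phase turned out 11.2 kcal/mol too low.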